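`O=[C:11]1[C@H:1]2[CH:8]=[CH:5][C@@:10](c3ccccc3)([O:6]1)[CH:7]=[C:9]2CO>>O=[C:11]=[O:6].OC[c:9]1[cH:1][cH:8][cH:5][c:10](-c2ccccc2)[cH:7]1`

`O=[C:11]1[C@@H:1]2[CH:8]=[CH:5][C@:10](C(F)(F)F)([O:6]1)[CH:7]=[C:9]2CO>>O=[C:11]=[O:6].OC[c:9]1[cH:1][cH:8][cH:5][c:10](C(F)(F)F)[cH:7]1`

Taken from left to right as drawn, each of the two reactions is a retro-Diels-Alder loss of carbon dioxide from the bicyclic adduct of a 2-pyrone and an alkyne.

Both reactions, the phenyl member and the trifluoromethyl member alike, have the same skeleton on the left and give carbon dioxide on the right. The left-hand side is one bicyclic lactone. Two bridgehead carbons, C1 and C10, are joined by three bridges: C8 and C5, drawn with a double bond between them; C9 and C7, also drawn with a double bond, with a hydroxymethyl group on C9; and the lactone link, with the carbonyl carbon C11 bonded to C1 and O6 bonded to C10. The right-hand side is two molecules: carbon dioxide, built from C11, O6 and the carbonyl oxygen, and a benzene ring built from C1, C8, C5, C10, C7 and C9.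

Two bonds are gone: C1-C11 and C10-O6. O6-C11 rises to a double bond. C8-C5 and C9-C7, the double bonds of the left-hand side, and C1-C8, C1-C9, C5-C10 and C10-C7, single bonds there, become bonds of the benzene ring.

The one group that changes stands on C10: a phenyl group in the phenyl member, a trifluoromethyl group in the trifluoromethyl member. On the left-hand side it sits directly on an atom whose bond breaks, the bridgehead that holds O6. On the right-hand side it sits on that same carbon, now a ring carbon of the benzene ring.

The structures of reactants and products were optimised once, at B3LYP-D3(BJ)/def2-SVP, and their harmonic frequencies come from that level too; the four reaction energies are computed at B3LYP-D3(BJ)/def2-SVP for the gas phase; lower means further towards the negative; at 1.0 kcal/mol or less apart, two reaction energies are too close to call; right-hand side less left-hand side, taken between the separate, relaxed molecules of the two sides: that is either member's reaction energy; free energy is meant at 298.15 K, with each molecule as an ideal gas at 1 atm; one molecule ends as two in both reactions: translation and rotation are gained at the cost of vibration, a gain of entropy that the free energy counts and the electronic energy does not.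

The phenyl member's reaction energy in electronic energy amounts to -48.2 kcal/mol, the trifluoromethyl member's to -48.6 kcal/mol: a difference of 0.4 kcal/mol, too close to call.

The reaction energies in free energy are -61.1 kcal/mol (the phenyl member) and -62.8 kcal/mol (the trifluoromethyl member); the difference comes to 1.7 kcal/mol, and the lower value belongs to the trifluoromethyl member.

Subtracting the phenyl member's reaction energy from the trifluoromethyl member's gives the energy of a formal exchange: the trifluoromethyl member's reaction forwards, the phenyl member's backwards.

Between electronic energy and free energy the shifts in reaction energy are -12.9 kcal/mol for the phenyl member, -14.2 kcal/mol for the trifluoromethyl member; with its sign, the difference is -0.4 kcal/mol before and -1.7 kcal/mol after the change, 1.3 kcal/mol apart.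

For 326 counted pairs from 245 reactions of the class, signs aside, the median is 13.4 kcal/mol for a reaction energy's shift and 0.4 kcal/mol for a difference's change, and 0.8 kcal/mol bounds the change in eight pairs out of ten; ranking is possible in electronic energy for 247 pairs: in free energy the ranking comes out the same in 213, opposite in none, too close to call in 34; this pair is one of the pairs counted for the class.

In the case of one more pair from this class, the difference in electronic energy is kept as the estimate in free energy, with 0.8 kcal/mol either way covering eight cases out of ten; the ranking is kept in 213 of 247 ranked pairs; single reaction energies are shifted at least twice as much, 13.4 kcal/mol against 0.4 kcal/mol in the median; the counts compare one setting with the other and give no verdict on the harmonic treatment.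

This pair: a change of 1.3 kcal/mol in the difference, outside the 0.8 kcal/mol that covers eight pairs in ten; no ranking can be given in electronic energy; in free energy the trifluoromethyl member is the lower.

How often such an estimate holds was counted on some computed cases of the class; for further cases it may hold less often.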